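`Br[C:5]#[N+:1][O-:8].CS(=O)(=O)[C:3]#[N:6]`

Two bonds have to be made here, C5-N6 and O8-C3, and two triple bonds, C5-N1 and N6-C3, have to give way, as you can read from the reaction `Br[C:5]#[N+:1][O-:8].CS(=O)(=O)[C:3]#[N:6]>>CS(=O)(=O)[c:3]1[o:8][n:1][c:5](Br)[n:6]1`. As drawn, from left to right, this step is a 1,3-dipolar cycloaddition of a nitrile oxide to a nitrile.

What are you looking at on the left? One partner is `Br[C:5]#[N+:1][O-:8]`, a chain in which bromine sits on C5, C5 is triple-bonded to N1, and N1 is bonded to O8. N1 carries a formal positive charge and O8 a formal negative charge. The other partner is `CS(=O)(=O)[C:3]#[N:6]`. Here C3 is triple-bonded to N6, and C3 also bears a sulfur atom, which in turn holds two oxygens and a methyl group.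

Which end meets which? Take the labels at their word: C5 of the nitrile oxide pairs with N6 of the nitrile, and O8 of the nitrile oxide pairs with C3. And N1? It takes on no new partner. Its neighbours are C5 and O8 on both sides of the arrow, and N1-O8 is drawn as a single bond on both sides.

At the saddle point the reacting atoms form a ring of five atoms.

Now the right-hand side, `CS(=O)(=O)[c:3]1[o:8][n:1][c:5](Br)[n:6]1`. What is new there? A ring of five atoms, closed by C5-N6 and O8-C3, in which C5 keeps its bromine and C3 keeps its methylsulfonyl group. In a drawing with localised bonds, C5-N1 and N6-C3 each drop to a double bond, and the formal charges on N1 and O8 are gone.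

Barriers from the separated molecules, in electronic energy, in the gas phase, on geometries optimised at B3LYP-D3(BJ)/def2-SVP. Between B3LYP-D3(BJ)/def2-SVP and B3LYP-D3(BJ)/def2-TZVP this step's barrier moves by +2.5 kcal/mol: from 4.5 kcal/mol to 7.0 kcal/mol. Eight of ten of the 56 steps of its class computed alike show a move between +1.9 kcal/mol and +3.4 kcal/mol, with a median of +2.6 kcal/mol: this step lies inside that span. Add the class's median to a barrier at B3LYP-D3(BJ)/def2-SVP: in eight of ten or more of these steps the sum lay within 0.8 kcal/mol of the barrier at B3LYP-D3(BJ)/def2-TZVP; on a next step of the class allow for as much. This step's own sum, 7.1 kcal/mol, misses its barrier at B3LYP-D3(BJ)/def2-TZVP by 0.1 kcal/mol: within the allowance; with nothing added the two barriers lie 2.5 kcal/mol apart; this step is itself among the 56 steps counted.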